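I begin with the groups around the reacting atoms in `CS(=O)(=O)[N:1]=[N+:8]=[N-:6].C[C:2](CC#N)=[CH2:9]>>CS(=O)(=O)[N:1]1[N:8]=[N:6][CH2:9][C@@:2]1(C)CC#N`. N1 carries the sulfonyl group, with its methyl on sulfur. N8 stands in the middle of the nitrogen chain, and N6 is its bare end. C2 bears a methyl group and a methylene arm that ends in the cyano group. C9 is a plain methylene end. Partner A is `CS(=O)(=O)[N:1]=[N+:8]=[N-:6]`, which bears N1, N6 and N8, and partner B is `[CH2:9]=[C:2](C)CC#N`, which bears C2 and C9.

The step drawn here, read from left to right, is a 1,3-dipolar cycloaddition of an azide to an alkene.

Now the bookkeeping. Two bonds form: N1-C2 and N6-C9. C2-C9 drops to a single bond. N1-N8 drops to a single bond. The product is a ring of five atoms: N1, N8, N6, C9 and C2. I note what stays open. How long are the new bonds at the saddle point? How far has each come? Which partner gives electrons? What does bending each partner cost? How high is the climb, and where does it end?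

I fix my terms: by bond order is meant the Wiberg bond order in the IAO basis, by charge the IAO charge, at B3LYP-D3(BJ)/def2-SVP.

I take the geometry now. In the optimised structure, N1-C2 at the transition state, 2.25 Å, is longer than N6-C9, 2.10 Å. Next I want the bond orders. The bond order of N1-C2 at the transition state, 0.25, is smaller than that of N6-C9, 0.39. In the calculation, N1-C2 has covered 27% of the way to its product bond order at the transition state, and N6-C9 has covered 38% of the way to its product bond order. The two forming bonds have made 33% of their change in bond order on average.

What of the old multiple bonds? The saddle point keeps a bond order of 1.52 for C2-C9, beside a bond order of 1.34 for N1-N8. Where on the path am I? The saddle point is early. Along the path the bonds change in one stage.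

I move to the electrons. Which orbital pair do I look at? The gap from the HOMO of partner B to the LUMO of partner A at B3LYP-D3(BJ)/def2-SVP, 5.4 eV, is smaller than the gap from the HOMO of partner A to the LUMO of partner B at B3LYP-D3(BJ)/def2-SVP, 7.9 eV. The charges come next, and I commit to them: partner B has given up 0.14 e of charge at the transition state.

Now I need energies. Unless something else is named, an energy here is a free energy (low modes after Grimme, 1 atm) at ωB97M-V/def2-TZVP on geometries from B3LYP-D3(BJ)/def2-SVP in the gas phase and a barrier is counted from the complex of the two partners. What does the bending cost? The electronic distortion energy of partner B at B3LYP-D3(BJ)/def2-SVP in the gas phase, 8.4 kcal/mol, is smaller than that of partner A, 25.9 kcal/mol. Against that the calculation sets an electronic interaction energy of -23.8 kcal/mol between the two distorted partners at the transition state at B3LYP-D3(BJ)/def2-SVP in the gas phase.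

How high is the climb? The computed answer is a barrier that comes to 26.8 kcal/mol in free energy (low modes after Grimme, 1 atm) above the complex of the two partners at ωB97M-V/def2-TZVP//B3LYP-D3(BJ)/def2-SVP in the gas phase. Where does the step end? It ends with a reaction energy of -19.1 kcal/mol in free energy (low modes after Grimme, 1 atm) between the minima at the two ends of the path at ωB97M-V/def2-TZVP//B3LYP-D3(BJ)/def2-SVP in the gas phase.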